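`CO/[C:4](=[N:5]\C)[N-:7][N+:8]#[C:2]c1ccc(C#N)cc1`

Look at what hangs on the atoms that matter. C2 carries an aryl ring with a cyano group para to the point of attachment, N5 carries a methyl group, and C4, which sits between N5 and N7, carries a methoxy group. N7 has the formal negative charge and N8, next to it, the formal positive charge, with a triple bond drawn from N8 to C2. The change as drawn is `CO/[C:4](=[N:5]\C)[N-:7][N+:8]#[C:2]c1ccc(C#N)cc1>>CO[c:4]1[n:5](C)[c:2](-c2ccc(C#N)cc2)[n:8][n:7]1`. One new bond is drawn, C2-N5, and it closes a five-membered ring with C4, N7 and N8 as the other members. C4-N5 drops to a single bond, C2-N8 drops to a double bond, and N7-C4 rises to a double bond.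

As drawn, from left to right, this step is a ring closure of an N-imidoyl nitrile imine to a 4H-1,2,4-triazole.

The saddle point and the minima on both sides were optimised at B3LYP-D3(BJ)/def2-SVP, and every other level is a single point on those geometries. How high is the barrier to closing C2-N5? What does each other level do to that number? And what does the reaction energy come to?

What follows is electronic energy at B3LYP-D3(BJ)/def2-SVP in the gas phase, with each barrier counted from the reactant at its lowest located minimum, wherever nothing else is named.

With the basis set left as it was, going from B3LYP-D3(BJ)/def2-SVP to PBE0-D3(BJ)/def2-SVP//B3LYP-D3(BJ)/def2-SVP, in electronic energy in the gas phase, moves the barrier, counted from the reactant at its lowest located minimum, by 0.1 kcal/mol: the two values count as about the same. With that functional kept and the basis set changed, going from B3LYP-D3(BJ)/def2-SVP to PBE0-D3(BJ)/def2-TZVP//B3LYP-D3(BJ)/def2-SVP, in electronic energy in the gas phase, moves the barrier, counted from the reactant at its lowest located minimum, by 0.2 kcal/mol: the two values count as about the same. Two levels remain that differ from the geometry's own in functional and in basis set, and for the first of them, going from B3LYP-D3(BJ)/def2-SVP to M06-2X/6-311+G(d,p)//B3LYP-D3(BJ)/def2-SVP, in electronic energy in the gas phase, raises the barrier, counted from the reactant at its lowest located minimum, by 1.2 kcal/mol. For the second, going from B3LYP-D3(BJ)/def2-SVP to ωB97X-D/6-311+G(d,p)//B3LYP-D3(BJ)/def2-SVP, in electronic energy in the gas phase, moves the barrier, counted from the reactant at its lowest located minimum, by 0.1 kcal/mol: the two values count as about the same.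

Now the barriers themselves. At the geometry's own level, closing C2-N5 costs a barrier of 5.4 kcal/mol at B3LYP-D3(BJ)/def2-SVP in the gas phase, in electronic energy, above the reactant at its lowest located minimum. The change of functional gives the step a barrier of 5.5 kcal/mol at PBE0-D3(BJ)/def2-SVP//B3LYP-D3(BJ)/def2-SVP in the gas phase, in electronic energy, above the reactant at its lowest located minimum. The change of basis set on top of that gives it a barrier of 5.6 kcal/mol at PBE0-D3(BJ)/def2-TZVP//B3LYP-D3(BJ)/def2-SVP in the gas phase, in electronic energy, above the reactant at its lowest located minimum. The third single point puts the step at a barrier of 6.6 kcal/mol at M06-2X/6-311+G(d,p)//B3LYP-D3(BJ)/def2-SVP in the gas phase, in electronic energy, above the reactant at its lowest located minimum. The fourth has a barrier of 5.5 kcal/mol at ωB97X-D/6-311+G(d,p)//B3LYP-D3(BJ)/def2-SVP in the gas phase, in electronic energy, above the reactant at its lowest located minimum.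

Now the ring product, with the levels in the same order. Going from the open chain to the ring, the calculation has a reaction energy of -51.6 kcal/mol at B3LYP-D3(BJ)/def2-SVP in the gas phase, in electronic energy, between the reactant and the product, each at its lowest located minimum. The first single point has a reaction energy of -57.2 kcal/mol at PBE0-D3(BJ)/def2-SVP//B3LYP-D3(BJ)/def2-SVP in the gas phase, in electronic energy, between the reactant and the product, each at its lowest located minimum. The second has a reaction energy of -56.2 kcal/mol at PBE0-D3(BJ)/def2-TZVP//B3LYP-D3(BJ)/def2-SVP in the gas phase, in electronic energy, between the reactant and the product, each at its lowest located minimum. The third has a reaction energy of -57.1 kcal/mol at M06-2X/6-311+G(d,p)//B3LYP-D3(BJ)/def2-SVP in the gas phase, in electronic energy, between the reactant and the product, each at its lowest located minimum. The fourth has a reaction energy of -58.6 kcal/mol at ωB97X-D/6-311+G(d,p)//B3LYP-D3(BJ)/def2-SVP in the gas phase, in electronic energy, between the reactant and the product, each at its lowest located minimum.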